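The ring of atoms in which the bonds change is assembled from the two partners of `CC[N+:7](=[CH2:9])[O-:8].C[C:3]#[CH:2]>>CC[N:7]1[CH2:9][C:3](C)=[CH:2][O:8]1`. The step drawn here, read from left to right, is a 1,3-dipolar cycloaddition of a nitrone to an alkyne.

The nitrone `CC[N+:7](=[CH2:9])[O-:8]` brings three of the ring's atoms. C9, a methylene end with two hydrogens, is doubly bonded to N7. N7 carries the formal positive charge and is singly bonded to O8, which carries the formal negative charge. The ethyl group stands on N7, directly next to both C9 and O8. The alkyne `C[C:3]#[CH:2]`, propyne, brings the other two atoms, C3 and C2, joined by a triple bond. C3 bears the methyl group and C2 bears a hydrogen. Apart from hydrogens, then, the reacting atoms bear two groups: the ethyl group on N7 and the methyl group on C3. At the saddle point the reacting atoms form a ring of five atoms, running C9, N7, O8, C2, C3 and back to C9.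

Two bonds form, and each of them joins one partner to the other. C9-C3 links the methylene carbon of the nitrone to the alkyne carbon that bears the methyl group. O8-C2 links the nitrone oxygen to the alkyne carbon that bears the hydrogen. In the same step C9-N7 drops to a single bond and C3-C2 drops to a double bond. N7-O8 is drawn as a single bond on both sides of the arrow, and no bond is drawn as broken.

The product `CC[N:7]1[CH2:9][C:3](C)=[CH:2][O:8]1` carries no formal charges. Its closed ring holds all the reacting atoms. N7 is bonded to C9 and O8 and still bears the ethyl group. C9 is now a methylene group between N7 and C3. C3 bears the methyl group and is doubly bonded to C2, and C2 bears its hydrogen and is bonded to O8. The methyl group therefore stands on the ring carbon next to C9, and the ring hydrogen of the former alkyne stands on the carbon next to O8.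

How far a bond has come means the share that it has made of its change in Wiberg bond order between the path's two ends; energies are electronic, at B3LYP-D3(BJ)/def2-SVP, in the gas phase, counted from the complex of the two partners. The step has a barrier of 17.0 kcal/mol and a reaction energy of -42.2 kcal/mol. The saddle point in numbers: C9-C3 2.19 Å (bond order 0.34) and O8-C2 2.12 Å (bond order 0.32). On the mean the two forming bonds have come 32% of their way at the saddle point; the 223 steps of its class computed alike show a median of 31%, eight of ten between 28% and 33%: this step lies at the upper edge of that span, within a point of its end. Cut in two at their median reaction energy, -43.3 kcal/mol, these steps part so: the more downhill half has its saddle points at a median of 29%, the other half at 32%: in this class the bonds have come less far at the saddle points of the more downhill steps; this step is of the less downhill half. Its class beside two others computed alike, in the order of their median reaction energies; each gives that median and the median of how far the bonds have come at the saddle points: this step's own class, 223 steps: -43.3 kcal/mol, 31%; 36 steps of the kind a transfer of two hydrogens from an amine borane to an imine: -19.1 kcal/mol, 38%; 34 steps of the kind a Nazarov cyclisation: -2.8 kcal/mol, 45%. A next step of this step's class has 3 points to allow for around the class's median: eight of ten or more of its steps keep within that; less far the more downhill that next step is.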